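`c1ccc(-[c:5]2o[cH:8][cH:9][cH:6]2)cc1.FC(F)C[CH:3]=[O:2]`

Furan notes, four members: what sits on the reacting atoms. The group that varies stands directly on C5, a reacting atom, as the phenyl member shows when drawn: `c1ccc(-[c:5]2o[cH:8][cH:9][cH:6]2)cc1.FC(F)C[CH:3]=[O:2]>>FC(F)C[C@@H:3]1[C@H:8]2O[C@:5](c3ccccc3)([CH:6]=[CH:9]2)[O:2]1`. There the phenyl ring hangs on C5, one of the two ring carbons bonded to the furan oxygen. The other such carbon, C8, carries a hydrogen, and so do C6 and C9, the two ring carbons that link C5 to C8 along the backbone. In the aldehyde, C3 is the carbonyl carbon and O2 the carbonyl oxygen. C3 carries a hydrogen and a methylene, and that methylene leads on to a carbon with two fluorines on it. The fluorines stand one methylene away from the reacting carbon, and that whole side stays the same in all four members.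

Now what has to happen. Two bonds form: C8-C3 and C5-O2. The reacting atoms C5, C6, C9, C8, C3 and O2 form a ring of six atoms at the transition state. C3-O2 drops to a single bond, C8-C9 and C6-C5 each drop to a single bond, and C9-C6 rises to a double bond. The product for the phenyl member is `FC(F)C[C@H:3]1[O:2][C@@:5]2(c3ccccc3)[CH:6]=[CH:9][C@@H:8]1O2`. The furan oxygen ends up as a bridge between C5 and C8, and C5 ends up bonded to two oxygens, to C6 and to its group.

The other three furans differ only at C5: `CO[c:5]1[cH:6][cH:9][cH:8]o1` with the methoxy group, `CS[c:5]1[cH:6][cH:9][cH:8]o1` with the methylthio group, `Br[c:5]1[cH:6][cH:9][cH:8]o1` with the bromo group. The aldehyde is `O=CCC(F)F` throughout. Sorting by the atom bonded to C5 gives oxygen, sulfur, bromine and carbon. The methoxy and methylthio members pair up: each has a two-bonded atom on C5 with a methyl behind it. The bromo member has a halogen there with nothing behind it. The phenyl member has a carbon there, and that carbon belongs to a second ring.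

Before any number, here is what one would expect from these structures. The forecaster reasoned that the furan would be the electron-rich partner and the fluorinated aldehyde the electron-poor one. It reasoned that the barrier would depend on how high the furan's occupied orbital would sit and on how well the group on C5 would stabilise positive charge there. The forecaster reasoned that the methoxy group would be the strongest donor on that atom, so it should give the lowest barrier. The methylthio group was thought to come second, since the forecaster judged it a donor with poorer overlap at the ring carbon. The phenyl group should come third, because the forecaster thought it a weaker donor than either of those. The bromo group should give the highest barrier of the four, because the forecaster reasoned that it would withdraw electron density from the furan.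

Time for energies. Convention for everything below: unless something else is named, barriers are counted from the separated molecules and given in electronic energy, in the gas phase, at ωB97M-V/def2-TZVP//B3LYP-D3(BJ)/def2-SVP. The members are compared by their endo transition states, and the exo ones are left out.

For the four barriers side by side: the blind forecast that the barriers would rise in the order the methoxy member, the methylthio member, the phenyl member and the bromo member holds: in rising order of the barrier in electronic energy above the separated molecules at ωB97M-V/def2-TZVP//B3LYP-D3(BJ)/def2-SVP in the gas phase: the methoxy member, 12.7 kcal/mol; the methylthio member, 18.5 kcal/mol; the phenyl member, 22.7 kcal/mol; the bromo member, 24.0 kcal/mol. The series spans a range of 11.3 kcal/mol between the lowest and the highest value of the barrier in electronic energy above the separated molecules at ωB97M-V/def2-TZVP//B3LYP-D3(BJ)/def2-SVP in the gas phase in the series.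

Now the reaction energies. In rising order of the reaction energy in electronic energy between the separate, relaxed molecules of the two sides at ωB97M-V/def2-TZVP//B3LYP-D3(BJ)/def2-SVP in the gas phase: the methoxy member, -8.2 kcal/mol; the bromo member, -2.1 kcal/mol, and the methylthio member, -1.4 kcal/mol, about the same; the phenyl member, 1.1 kcal/mol.

Does the reaction energy go along with the barrier here? Among the four members, in four of the five pairs that differ in both, the lower barrier in electronic energy above the separated molecules at ωB97M-V/def2-TZVP//B3LYP-D3(BJ)/def2-SVP in the gas phase goes with the lower reaction energy between the separate, relaxed molecules of the two sides, in the other one with the higher; in one further pair the barrier differs though the reaction energy does not.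

Next, the forming carbon-carbon bond at the transition state. In rising order of the length of C8-C3 at the transition state: the phenyl member, 1.76 Å, and the methylthio member, 1.77 Å, about the same; the bromo member, 1.82 Å, and the methoxy member, 1.83 Å, about the same.

Does the C8-C3 distance go along with the barrier here? Among the four members, in two of the four pairs that differ in both, the lower barrier in electronic energy above the separated molecules at ωB97M-V/def2-TZVP//B3LYP-D3(BJ)/def2-SVP in the gas phase goes with the shorter C8-C3 distance at the transition state, in the other two with the longer: the two do not go one way together; in two further pairs the barrier differs though that distance does not.

Now the bond orders. Bond orders are Wiberg bond orders in the IAO basis, at B3LYP-D3(BJ)/def2-SVP. For where the saddle point sits on the path, the transition state is central in all four members. Take the oxygen end of the new ring: in rising order of the share of its change in bond order that C5-O2 has made at the transition state: the methoxy member, 26%; the methylthio member, 32%, and the bromo member, 36%, and the phenyl member, 37%, about the same. On the carbon end, C8-C3 stands at 65% of its change in bond order at the transition state of the methoxy member, and C8-C3 stands at 71% of its change in bond order at the transition state of the methylthio member. The remaining pair reads differently in its numbers: C8-C3 stands at 73% of its change in bond order at the transition state of the phenyl member, and C8-C3 stands at 67% of its change in bond order at the transition state of the bromo member.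

Both forming bonds at once, for the methoxy and phenyl members: the two forming bonds have made 46% of their change in bond order on average at the transition state of the methoxy member, and the two forming bonds have made 55% of their change in bond order on average at the transition state of the phenyl member. For the bromo and methylthio members, the two forming bonds have made 52% of their change in bond order on average at the transition state of the bromo member, and the two forming bonds have made 52% of their change in bond order on average at the transition state of the methylthio member.

Member by member, the two new bonds can be compared directly. At the transition state of the methoxy member, C5-O2 is less advanced than C8-C3, and C8-C3 is further along than C5-O2 at the transition state of the phenyl member. At the transition state of the bromo member, C5-O2 is less advanced than C8-C3, and at the transition state of the methylthio member, C5-O2 is less advanced than C8-C3.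

Last item for these notes: how evenly the two bonds change. The calculation gives a synchronicity of 0.57 at the transition state of the methoxy member and a synchronicity of 0.62 at the transition state of the methylthio member. Beside those stand a synchronicity of 0.67 at the transition state of the phenyl member and a synchronicity of 0.71 at the transition state of the bromo member.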